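Student: How high is the barrier for contracting this five-membered ring to a three-membered one, and what does the saddle point look like?

Let us take it in the way a forecaster took it who had only the drawings. The forecaster could see the reactant `[H]/N=[C:6]1\O[CH:8]=[C:2](C)\[C:4]1=[N:3]\[H]`, the product `[H]/N=[C:6]1\O[CH:8]1[C:2](C)=[C:4]=[NH:3]`, the list of bonds that change and the method to be used. No energy, no length and no geometry of the saddle point was available to it.

Read the drawings yourself to begin with. In the reactant a ring of five atoms holds C6, the oxygen, C8, C2 and C4. C6 and C4 each carry an imine group outside the ring, and C2 carries the methyl group. In the product the C6-C8 bond forms and the C6-C4 bond breaks. C6, the oxygen and C8 then make a ring of three atoms. C2, C4 and N3 stand outside that ring as a cumulated chain. At the saddle point the reacting atoms C6, C8, C2 and C4 form a ring of four.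

Now the forecast. The forecaster pictured the step as a shift of C6 from C4 to C8. It reasoned that the migrating carbon would have to bridge both atoms with two weak partial bonds. The forecaster judged that a neutral, closed-shell shift of this kind should find little stabilisation at the saddle point. It expected the product to stand well above the reactant in energy. The forecaster concluded that the transition state should therefore look like the product, with the new bond expected to be already fairly short and the old one expected to be clearly stretched. The forecaster also thought that the two imine nitrogens could spread out some developing charge, so that the barrier would be kept within bounds.

Next, the geometry of the calculation. The saddle point shows C6-C8 at 1.74 Å and C6-C4 at 2.04 Å at the transition state. For the bonding we need one definition: by bond order is meant the Wiberg bond order in the IAO basis, by charge the IAO charge, at B3LYP-D3(BJ)/def2-SVP on the data set's geometries. With that, the calculation gives a C6-C8 bond order of 0.55 at the transition state and a C6-C4 bond order of 0.35. On the share of each bond's change: C6-C8 has made 58% of its change in bond order, and C6-C4 has made 65% of its change in bond order.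

Your question about height needs a convention: the level is B3LYP-D3/TZVP in the gas phase and the energies are given in electronic energy, unless something else is named; a barrier is counted from the reactant as the data set optimised it on its own. The energies are the RGD1 data set's own, at B3LYP-D3/TZVP; the set assigned the saddle point to this reaction with a trained classifier and reports no path followed from it at a DFT level; bond orders and charges are ours, at B3LYP-D3(BJ)/def2-SVP on the data set's geometries. The calculation gives an 88.6 kcal/mol barrier in electronic energy at B3LYP-D3/TZVP in the gas phase (above the reactant as the data set optimised it on its own). For the balance between the two sides it gives a reaction energy of 40.9 kcal/mol in electronic energy at B3LYP-D3/TZVP in the gas phase (between the molecules of the two sides, each as the data set optimised it on its own). For the way back it gives a reverse barrier of 47.7 kcal/mol in electronic energy at B3LYP-D3/TZVP in the gas phase (above the product as the data set optimised it on its own).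

That leaves the verdicts, guess by guess. On the new bond: the blind forecast of 1.80 Å for C6-C8 at the transition state came out 0.06 Å too long, which counts as a hit. On the old bond: the forecast of 2.15 Å for C6-C4 came out 0.11 Å too long, which counts as a hit. On the position of the saddle point: the blind forecast that the transition state would be late holds: the transition state is late. On the height: the blind forecast of 47.0 kcal/mol for the barrier in electronic energy at B3LYP-D3/TZVP in the gas phase (above the reactant as the data set optimised it on its own) came out 41.6 kcal/mol too low.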